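I start with what is drawn. The diene is `CS(=O)(=O)/[CH:1]=[CH:5]/[CH:7]=[CH2:8]`. A methylsulfonyl group sits on C1, and C8 is a plain methylene end. The other molecule is `N#C/[CH:9]=[CH:4]/C#N`, with one cyano group on C9 and one on C4. The product is `CS(=O)(=O)[C@H:1]1[CH:5]=[CH:7][CH2:8][C@H:9](C#N)[C@H:4]1C#N`, a six-membered ring. I go through the bonds. C8-C9 forms. C1-C4 forms. C7-C5 rises to a double bond. C8-C7, C5-C1 and C9-C4 each drop to a single bond. The reacting atoms make a ring of six atoms at the transition state.

How high is the climb? The forecaster reasoned that both partners are electron-poor. It reasoned that the orbital match would therefore be weak, and that the barrier should lie above that of a donor-substituted diene. The forecaster thought that reaching the reactive shape of the diene would add a further cost. For the reaction energy, the forecaster argued that trading two pi bonds for two sigma bonds should release much energy, and it thought that the conjugation given up would take a small part back.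

Now I need numbers, and a convention comes with them: barriers are counted from the separated molecules; unless something else is named they are given in electronic energy, in the gas phase, at ωB97M-V/def2-TZVP//B3LYP-D3(BJ)/def2-SVP. For this saddle point the calculation gives a barrier of 18.1 kcal/mol in electronic energy above the separated molecules at ωB97M-V/def2-TZVP//B3LYP-D3(BJ)/def2-SVP in the gas phase. On the height of the climb: the blind forecast of 28.0 kcal/mol for the barrier in electronic energy above the separated molecules at ωB97M-V/def2-TZVP//B3LYP-D3(BJ)/def2-SVP in the gas phase was 9.9 kcal/mol too high. Across the whole step I find a reaction energy of -47.5 kcal/mol in electronic energy between the separate, relaxed molecules of the two sides at ωB97M-V/def2-TZVP//B3LYP-D3(BJ)/def2-SVP in the gas phase. The blind forecast of -35.0 kcal/mol for the reaction energy in electronic energy between the separate, relaxed molecules of the two sides at ωB97M-V/def2-TZVP//B3LYP-D3(BJ)/def2-SVP in the gas phase was 12.5 kcal/mol too high.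

Next question: from where do I count? The two partners can form a complex, and from that zero the same saddle point has a barrier of 21.5 kcal/mol in electronic energy above the complex of the two partners at ωB97M-V/def2-TZVP//B3LYP-D3(BJ)/def2-SVP in the gas phase. At the level of the geometry itself, counted from the complex of the two partners the barrier in electronic energy at B3LYP-D3(BJ)/def2-SVP in the gas phase is 6.6 kcal/mol higher than counted from the separated molecules. The depth of the complex is no sharp number here: in a double-zeta basis close partners borrow each other's basis functions, and that lowers both the complex and the transition state by a few kcal/mol against the separated molecules.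

Then the level of theory. I keep the geometries and change only the energy: with the saddle point and the minima on both sides kept as optimised at B3LYP-D3(BJ)/def2-SVP, the barrier in electronic energy above the separated molecules in the gas phase comes to 10.4 kcal/mol at B3LYP-D3(BJ)/def2-SVP, 11.0 kcal/mol at B3LYP-D3(BJ)/6-31G(d), 15.0 kcal/mol at B3LYP-D3(BJ)/def2-TZVP and 18.1 kcal/mol at ωB97M-V/def2-TZVP. I take the shifts one at a time. For the other small basis, going from B3LYP-D3(BJ)/def2-SVP to B3LYP-D3(BJ)/6-31G(d)//B3LYP-D3(BJ)/def2-SVP, in electronic energy in the gas phase, moves the barrier, counted from the separated molecules, by 0.6 kcal/mol, which counts as about the same. For the triple-zeta basis, going from B3LYP-D3(BJ)/def2-SVP to B3LYP-D3(BJ)/def2-TZVP//B3LYP-D3(BJ)/def2-SVP, in electronic energy in the gas phase, raises the barrier, counted from the separated molecules, by 4.6 kcal/mol.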